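`C1CC1C[C:3](CC1CC1)=[O+:6][O-:4].[OH2:5]`

Student: Looking at this step, which bonds change, and how do I pass from one of its reaction energies to the other?

Tutor: Start at the reacting carbon, C3, which bears two identical cyclopropylmethyl groups in the drawing: `C1CC1C[C:3](CC1CC1)=[O+:6][O-:4].[OH2:5]>>C1CC1C[C:3](CC1CC1)([O:6][OH:4])[OH:5]`. Each of these groups is a methylene carbon carrying a three-membered ring. As drawn, from left to right, this step is an addition of the O-H bond of a single water or alcohol molecule across a carbonyl oxide, computed in the gas phase.

The left side holds two molecules. The first is the carbonyl oxide, in which C3 is doubly bonded to O6. O6 carries a formal positive charge and is singly bonded to O4, the terminal oxygen, which carries a formal negative charge. The second is water, with O5 as its oxygen and H5 as the hydrogen that changes partner. The right side holds one neutral molecule, a hydroxy hydroperoxide. Two bonds are new there. C3-O5 forms, and O5 is now the oxygen of a hydroxy group on C3. O4-H5 forms, and the chain from C3 through O6 and O4 now ends in H5 as a hydroperoxy group. O5-H5 breaks. C3-O6 drops to a single bond. C3 has three neighbours on the left and four on the right, and the formal charges on O6 and O4 are gone from the drawing.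

The geometries, the harmonic frequencies and the energies all come from one level, B3LYP-D3(BJ)/def2-SVP in the gas phase; for both reaction energies the reactant side's energy is taken off the product side's: a difference between the separate, relaxed molecules of the two sides; throughout this class two molecules become one; free energies are for ideal gases at 298.15 K, each species at 1 atm. This step's reaction energy: -46.5 kcal/mol in electronic energy, -30.9 kcal/mol in free energy; the correction is +15.6 kcal/mol. +12.6 kcal/mol is the entropy term by itself: two freely moving molecules have become one, which trades translation and rotation for vibration; zero-point energy and thermal enthalpy make up the other +3.0 kcal/mol of the correction. Leaving the class aside and counting all 22,021 computed steps in which two molecules become one, none larger than 28 non-hydrogen atoms, +18.1 kcal/mol is the median correction, and from +16.1 kcal/mol to +19.7 kcal/mol lie four in five; for a similar step of a class not counted here: add 18.1 kcal/mol to its electronic reaction energy; margin 2.0 kcal/mol. That margin comes from the classes counted, most of them cycloadditions, and does not hold for every class: many steps that join two molecules add only about 15 kcal/mol. Among 95 counted steps of this class the median correction is +15.4 kcal/mol; +13.6 kcal/mol to +16.6 kcal/mol holds four in five; this step's own correction lies inside that range. The class's rule gives a further step's reaction energy in free energy as its electronic reaction energy plus 15.4 kcal/mol, give or take 1.8 kcal/mol, as far as that range reaches from the median; such a margin covers the correction alone and says nothing of how accurate either reaction energy is. This step by the coarser rule: -28.4 kcal/mol, against -30.9 kcal/mol from the calculation, a gap of 2.5 kcal/mol, outside that rule's margin of 2.0 kcal/mol. Worked with the class's median, -46.5 kcal/mol plus 15.4 kcal/mol comes to -31.1 kcal/mol, 0.2 kcal/mol from the computed -30.9 kcal/mol, inside the class's margin of 1.8 kcal/mol; on this step the class's rule is the closer of the two.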